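How does the step `C[C@@H:4]1[CH:5]=[C:8](c2ccccc2F)[CH2:2][C:6](=O)[O:7]1>>C/[CH:4]=[CH:5]/[C:8](c1ccccc1F)=[CH2:2].O=[C:6]=[O:7]` run, and how high is its barrier? The step drawn here, read from left to right, is a retro-hetero-Diels-Alder loss of carbon dioxide from a 3,6-dihydro-2-pyranone to a diene.

The reactant is a six-membered ring. C4 carries the methyl group and is bonded to the ring oxygen O7. Its other ring neighbour is C5, which is joined by a double bond to C8, and C8 bears the fluorophenyl group. C2 is a methylene group between C8 and the carbonyl carbon C6, and C6 closes the ring through O7. C2-C6 and C4-O7 break. C5-C8 drops to a single bond. C2-C8 rises to a double bond, and so does C4-C5. O7-C6 also rises to a double bond, and C6 leaves with its two oxygens as carbon dioxide.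

The forecaster reasoned that no good leaving group would give a stable ion pair, and that the structure would offer no discrete intermediate. The cyclic array of electrons should let both bonds loosen in a single passage over one transition state, so the path was expected to run in one stage. The forecaster judged C4-O7 to be the weaker and more polar of the two bonds. C4 should gain positive character with help from its methyl group, and O7 should gain negative character that the carbonyl group would delocalize. The stabilisation from conjugating C2-C8 with the fluorophenyl ring should arrive only once C2-C6 was largely broken. C4-O7 should therefore run ahead of C2-C6 along the path. The step should be close to thermoneutral or mildly uphill, so the transition state should be central. The forecaster reasoned that this step would take strong heating, and that the methyl group and the aryl conjugation should bring the barrier down somewhat.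

The level is B3LYP-D3(BJ)/def2-SVP in the gas phase and the energies are given in electronic energy, unless something else is named; a barrier is counted from the minimum at the reactant end of the path. Bond orders are Wiberg bond orders in the IAO basis and charges are IAO charges.

The bonds to watch on the way up are C4-O7 and C2-C6. At 24% of the stretch of the path in which the bonds change the electronic energy at B3LYP-D3(BJ)/def2-SVP in the gas phase is 25.3 kcal/mol above the minimum at the reactant end of the path, with C2-C6 at 1.55 Å (bond order 0.89), C4-O7 at 1.91 Å (0.59).

Where does the transition state lie? The transition state lies at 52% of the stretch of the path in which the bonds change. The blind forecast that the transition state would be central holds: the two breaking bonds have made 50% of their change in bond order at the transition state, on average: by that measure (under 40% early, over 60% late) it is central; where it lies on the way, in per cent of the stretch, is another measure.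

How high is the barrier? One answer is a 37.7 kcal/mol barrier in electronic energy above the minimum at the reactant end of the path at ωB97M-V/def2-TZVP//B3LYP-D3(BJ)/def2-SVP in the gas phase. The path itself has a 31.5 kcal/mol barrier in electronic energy above the minimum at the reactant end of the path at B3LYP-D3(BJ)/def2-SVP in the gas phase. On the height, the blind forecast of 36.0 kcal/mol for the barrier in electronic energy above the minimum at the reactant end of the path at B3LYP-D3(BJ)/def2-SVP in the gas phase was 4.5 kcal/mol too high.

Do C2-C6 and C4-O7 change together or one after the other? The blind forecast that C4-O7 would change before C2-C6 along the path holds: along the path C4-O7 changes before C2-C6. C4-O7 is half changed at 35% of the stretch of the path in which the bonds change, and C2-C6 is half changed at 66% of that stretch. Regarding the shape of the path, the blind forecast that the path would run in one stage holds: the path runs in one stage.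

The bond to look at on the descent is C2-C6. At 97% of the stretch of the path in which the bonds change the electronic energy at B3LYP-D3(BJ)/def2-SVP in the gas phase is 15.9 kcal/mol above the minimum at the reactant end of the path, with C2-C6 at 2.35 Å (bond order 0.10), C4-O7 at 2.55 Å (0.02). The point at 97% of that stretch is not the path's end: its energy stands 14.4 kcal/mol above the minimum at the product end of the path. For the whole step the calculation gives a 1.5 kcal/mol reaction energy in electronic energy between the minima at the two ends of the path at B3LYP-D3(BJ)/def2-SVP in the gas phase.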